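Question: which bonds change in the step `C[C@H:4]1[S:1][CH:7]=[C:6]1Cl>>C/[CH:4]=[C:6](\Cl)[CH:7]=[S:1]`, and how high is its barrier?

C4 bears a methyl group and one hydrogen and is a stereocentre, C6 next to it bears the chlorine, C7 bears one hydrogen, and S1 carries no substituent. As drawn, from left to right, this step is a four-electron ring opening of a 2H-thiete. The reactant `C[C@H:4]1[S:1][CH:7]=[C:6]1Cl` is a four-membered ring of S1, C4, C6 and C7, with a double bond between C7 and C6 and with sulfur singly bonded to both C4 and C7. S1-C4 breaks, and the ring is lost. In the same step, C7-C6 drops to a single bond, while C6-C4 and S1-C7 each rise to a double bond. The product `C/[CH:4]=[C:6](\Cl)[CH:7]=[S:1]` is an open chain with sulfur at its end; C4 is no longer a stereocentre, and the drawing puts its methyl group cis to the chlorine on C6.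

In this class one molecule passes through the saddle point; level, geometries and harmonic frequencies: B3LYP-D3(BJ)/def2-SVP; an ideal gas, 298.15 K, 1 atm; barriers count from the reactant at its lowest located minimum. The Gibbs free energy of activation is the electronic barrier plus the changes in zero-point energy and thermal enthalpy, plus the entropy term, which is minus the temperature times the change in entropy. This step's barrier goes from 22.1 kcal/mol in electronic energy to 20.2 kcal/mol in free energy: by -1.9 kcal/mol. The entropy term alone comes to -0.5 kcal/mol: a single molecule keeps its translation and nearly all its rotation on the way to the saddle point. In the 106 steps counted for this class the median correction is -1.2 kcal/mol, four in five from -1.9 kcal/mol to -0.5 kcal/mol; this step's correction lies at the lower end of that range. Expect a further step's barrier in free energy to be its electronic barrier less 1.2 kcal/mol, with a margin of 0.7 kcal/mol, as in at least four of five counted steps of the class. For this step the median correction gives 20.9 kcal/mol, the computed barrier 20.2 kcal/mol: a gap of 0.7 kcal/mol, inside the margin.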